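Start with what sits on the reacting atoms. In `COC(=O)C[c:5]1[n:3][n:1][cH:9][n:4][n:6]1`, C5 carries a methylene arm that ends in the ester group, and C9 carries a hydrogen. C5 has N3 and N6 as neighbours, and C9 has N1 and N4. The ring in this molecule has six atoms, four of them nitrogen. Your other molecule is `C[C:8]#[CH:10]`, where C8 bears the methyl group and C10 bears a hydrogen. Written as one step, the reaction is `COC(=O)C[c:5]1[n:3][n:1][cH:9][n:4][n:6]1.C[C:8]#[CH:10]>>COC(=O)C[C@:5]12[N:3]=[N:1][C@H:9]([N:4]=[N:6]1)[CH:10]=[C:8]2C`. The step drawn here, read from left to right, is a Diels-Alder reaction of an azine with an alkyne. Compare the two sides and you can name the new bonds: C5-C8 forms and C9-C10 forms. Each joins a carbon of the ring to a carbon of the triple bond.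

What could you say from these structures alone? Here is a blind forecast. The forecaster reasoned that the barrier would depend on how well the alkyne gives electrons to the empty orbital of the ring. The forecaster judged that this pairing was not especially activated and expected a barrier in keeping with that. The forecaster expected C9-C10 to change before C5-C8 because C5 and C8 both bear substituents. The forecaster judged the addition strongly exothermic and expected a central transition state. The path should run in one stage through a single saddle.

Now walk along the path. What follows is electronic energy at B3LYP-D3(BJ)/def2-SVP in the gas phase, with each barrier counted from the complex of the two partners, wherever nothing else is named. By bond order is meant the Wiberg bond order in the IAO basis, by charge the IAO charge. Put your finger on C5-C8 and C9-C10: 1% of the way along the stretch of the path in which the bonds change, the electronic energy at B3LYP-D3(BJ)/def2-SVP in the gas phase lies 11.5 kcal/mol above the complex of the two partners; C5-C8 measures 2.80 Å (bond order 0.04), C9-C10 measures 2.51 Å (0.07).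

Where does the transition state lie? The transition state comes at 38% of the stretch of the path in which the bonds change. The blind forecast that the transition state would be central does not hold: early or late is judged here by the bond orders: on average the two forming bonds have come 31% of their way at the transition state (early under 40%, late over 60%), which makes it early; the place on the way, in per cent of the stretch, is a second measure.

How high is that saddle? The calculation gives a barrier of 24.9 kcal/mol above the complex of the two partners, in electronic energy at ωB97M-V/def2-TZVP//B3LYP-D3(BJ)/def2-SVP in the gas phase. Right beside it stands a barrier of 21.9 kcal/mol above the complex of the two partners, in electronic energy at B3LYP-D3(BJ)/def2-SVP in the gas phase. The blind forecast of 19.0 kcal/mol for the barrier in electronic energy above the complex of the two partners at B3LYP-D3(BJ)/def2-SVP in the gas phase turned out 2.9 kcal/mol too low. As for the shape of the path, the blind forecast that the path would run in one stage holds: the path runs in one stage.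

Do C5-C8 and C9-C10 change together or one after the other? C9-C10 reaches half of its change at 46% of the stretch of the path in which the bonds change, while C5-C8 reaches half of its change at 61% of that stretch. On that sequence, the blind forecast that C9-C10 would change before C5-C8 along the path has the numbers leaning in its favour: they put C9-C10 ahead, though not by enough on every measure for a firm call.

Now turn to C5-C8 and C9-C10 once more: 97% of the way along the stretch of the path in which the bonds change, the electronic energy at B3LYP-D3(BJ)/def2-SVP in the gas phase lies 24.9 kcal/mol below the complex of the two partners; C5-C8 measures 1.66 Å (bond order 0.91), C9-C10 measures 1.52 Å (0.99). At 97% of that stretch the path is not yet at its end: the energy there lies 6.9 kcal/mol above the minimum at the product end of the path. The step has a -31.8 kcal/mol reaction energy between the minima at the two ends of the path, in electronic energy at B3LYP-D3(BJ)/def2-SVP in the gas phase.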